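`C[S@:1](=[O:8])[CH2:3]/[CH:7]=[CH:4]/C(F)F`

Study notes, for later. Start from the drawing. S1 carries a methyl group and the oxygen O8, and its third neighbour is the methylene carbon C3. C3 is joined to C7, C7 is double-bonded to C4, and C4 carries the difluoromethyl group. The reaction as drawn: `C[S@:1](=[O:8])[CH2:3]/[CH:7]=[CH:4]/C(F)F>>C[S:1][O:8][C@H:4](C(F)F)[CH:7]=[CH2:3]`.

As drawn, from left to right, this step is a [2,3]-sigmatropic rearrangement of an allylic sulfoxide or selenoxide (the Mislow-Evans type).

C4-O8 forms and C3-S1 breaks. C7-C3 rises to a double bond, while C4-C7 and S1-O8 each drop to a single bond. At the transition state the reacting atoms form a ring of five atoms.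

The forecaster pictured one cyclic shift with no charged intermediate. The forecaster reasoned that the difluoromethyl group on C4 would make that carbon somewhat electron-poor and help the oxygen approach. It reasoned that the same group would weaken the alkene as a partner in the cyclic electron flow. The two effects should offset each other. The forecaster judged the product side less stable, since a strongly polarized sulfur-oxygen bond would give way to a weaker single bond. It reasoned that a terminal vinyl group would count for less than the internal alkene of the reactant. The product should lie above the reactant.

Now the height of the climb. Energies are given in electronic energy at ωB97M-V/def2-TZVP//B3LYP-D3(BJ)/def2-SVP in the gas phase, unless something else is named, and a barrier is counted from the reactant at its lowest located minimum. The calculation finds a barrier of 24.7 kcal/mol in electronic energy above the reactant at its lowest located minimum at ωB97M-V/def2-TZVP//B3LYP-D3(BJ)/def2-SVP in the gas phase. The blind forecast of 23.0 kcal/mol for the barrier in electronic energy above the reactant at its lowest located minimum at ωB97M-V/def2-TZVP//B3LYP-D3(BJ)/def2-SVP in the gas phase lies 1.7 kcal/mol under the calculated value and counts as a hit.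

Next come the kinds of energy, all for the same saddle point. Zero-point energy comes first, with a barrier of 23.9 kcal/mol in electronic energy with zero-point energy above the reactant at its lowest located minimum at ωB97M-V/def2-TZVP//B3LYP-D3(BJ)/def2-SVP in the gas phase. Enthalpy is next, at a barrier of 23.5 kcal/mol in enthalpy above the reactant at its lowest located minimum at ωB97M-V/def2-TZVP//B3LYP-D3(BJ)/def2-SVP in the gas phase. Free energy then stands at a barrier of 24.5 kcal/mol in free energy (harmonic, 1 atm) above the reactant at its lowest located minimum at ωB97M-V/def2-TZVP//B3LYP-D3(BJ)/def2-SVP in the gas phase. Changing the standard state leaves a barrier of 24.5 kcal/mol in free energy (harmonic, 1 M) above the reactant at its lowest located minimum at ωB97M-V/def2-TZVP//B3LYP-D3(BJ)/def2-SVP in the gas phase.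

Grimme's treatment of low modes gives each vibration an entropy between that of a harmonic oscillator and that of a free rotor, closer to the rotor the softer the vibration, while zero-point energy and enthalpy stay harmonic. With that treatment the calculation arrives at a barrier of 24.3 kcal/mol in free energy (low modes after Grimme, 1 atm) above the reactant at its lowest located minimum at ωB97M-V/def2-TZVP//B3LYP-D3(BJ)/def2-SVP in the gas phase. Changing the standard state once again leaves a barrier of 24.3 kcal/mol in free energy (low modes after Grimme, 1 M) above the reactant at its lowest located minimum at ωB97M-V/def2-TZVP//B3LYP-D3(BJ)/def2-SVP in the gas phase.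

Now the same structures, treated by other methods. On the geometries optimised at B3LYP-D3(BJ)/def2-SVP, the saddle point's and those of the minima on both sides, the barrier in electronic energy above the reactant at its lowest located minimum in the gas phase comes to 11.6 kcal/mol at B3LYP-D3(BJ)/def2-SVP, 14.4 kcal/mol at B3LYP/6-31G(d), 17.7 kcal/mol at ωB97X-D/def2-SVP, 25.7 kcal/mol at ωB97X-D/def2-TZVP and 24.7 kcal/mol at ωB97M-V/def2-TZVP. Taking the shifts one at a time, set against B3LYP-D3(BJ)/def2-SVP, B3LYP/6-31G(d)//B3LYP-D3(BJ)/def2-SVP raises the barrier, counted from the reactant at its lowest located minimum, by 2.8 kcal/mol, both in electronic energy in the gas phase. Then, set against B3LYP-D3(BJ)/def2-SVP, ωB97X-D/def2-SVP//B3LYP-D3(BJ)/def2-SVP raises the barrier, counted from the reactant at its lowest located minimum, by 6.1 kcal/mol, both in electronic energy in the gas phase. Finally, set against B3LYP-D3(BJ)/def2-SVP, ωB97X-D/def2-TZVP//B3LYP-D3(BJ)/def2-SVP raises the barrier, counted from the reactant at its lowest located minimum, by 14.1 kcal/mol, both in electronic energy in the gas phase.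

Continuum solvent comes last, one model after another: going from the gas phase to a conductor-like polarizable continuum model of toluene at B3LYP-D3(BJ)/def2-SVP, in electronic energy, raises the barrier, counted from the reactant at its lowest located minimum, by 2.0 kcal/mol, and going from the gas phase to the SMD (solvation model based on density) continuum model of toluene at B3LYP-D3(BJ)/def2-SVP, in electronic energy, raises the barrier, counted from the reactant at its lowest located minimum, by 1.5 kcal/mol. Next, going from the gas phase to a conductor-like polarizable continuum model of acetonitrile at B3LYP-D3(BJ)/def2-SVP, in electronic energy, raises the barrier, counted from the reactant at its lowest located minimum, by 3.7 kcal/mol, and going from the gas phase to the SMD (solvation model based on density) continuum model of acetonitrile at B3LYP-D3(BJ)/def2-SVP, in electronic energy, raises the barrier, counted from the reactant at its lowest located minimum, by 3.0 kcal/mol.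

So where does the step lead? The calculation has a reaction energy in electronic energy between the minima at the two ends of the path at B3LYP-D3(BJ)/def2-SVP in the gas phase that comes to -8.9 kcal/mol. The step ends with a reaction energy in electronic energy between the minima at the two ends of the path at ωB97M-V/def2-TZVP//B3LYP-D3(BJ)/def2-SVP in the gas phase that comes to 0.9 kcal/mol. Last comes a reaction energy in electronic energy between the separate, relaxed molecules of the two sides at ωB97M-V/def2-TZVP//B3LYP-D3(BJ)/def2-SVP in the gas phase that comes to 0.2 kcal/mol. The blind forecast of 7.0 kcal/mol for the reaction energy in electronic energy between the separate, relaxed molecules of the two sides at ωB97M-V/def2-TZVP//B3LYP-D3(BJ)/def2-SVP in the gas phase lies 6.8 kcal/mol over the calculated value.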